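Student: Given `C[C:7](C)=[C:5]=O.COC[C:9]#[C:6]C>>COC[C:9]1=[C:6](C)[C:5](=O)[C:7]1(C)C`, how high is the barrier, and what does the transition state look like?

Tutor: On seeing these structures, the forecaster reasoned that the ketene would react through its central carbon C5. It reasoned that the neighbouring oxygen would pull electron density away from C5 and make it the electrophilic site.

As drawn, from left to right, this step is a [2+2] cycloaddition of a ketene with an alkyne to a cyclobutenone.

Let us read the drawing together. C5 is bonded to the oxygen and to C7, and C7 carries two methyl groups. In the alkyne, C6 carries a methyl group and C9 carries the methoxymethyl group. The new bonds are C5-C6 and C7-C9, C7-C5 drops to a single bond, and C6-C9 drops from a triple to a double bond. The drawn product holds a ring of four members.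

Now back to the forecast. The forecaster reasoned that C7 would be the nucleophilic end and would close the ring later. The ketene was expected to approach roughly perpendicular to the alkyne axis. One would then expect C5-C6 to be much further along at the transition state than C7-C9. The two methyl groups on C7 should also keep the C7-C9 distance long. The forecaster reasoned its way to a definite length for each of the two bonds.

The barrier came next. The forecaster reasoned that alkynes should be poorer partners for ketenes than alkenes because the triple bond would be stiffer. It thought the two methyl groups on the ketene would raise its lowest unoccupied level somewhat, while the alkyne with its two alkyl groups should be reasonably electron rich. The forecaster inferred a definite height for the barrier above the encounter complex. The forecaster concluded that the transition state would be central.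

Now for what the calculation finds. Partner A is `C[C:7](C)=[C:5]=O`, which bears C5 and C7, and partner B is `C[C:6]#[C:9]COC`, which bears C6 and C9. The saddle point between them has a single imaginary frequency of 85i cm-1.

Start with the bond at the central carbon of the ketene. The optimised structure has C5-C6 at 1.66 Å at the transition state. The forecast of 1.95 Å for C5-C6 came out 0.29 Å too long.

Over at the carbon with the two methyl groups, the new bond shows C7-C9 at 2.74 Å. The forecast of 2.70 Å for C7-C9 came out 0.04 Å too short, which counts as a hit. The product end of the path then has C7-C9 at 1.54 Å at the product end of the path and C5-C6 at 1.49 Å.

How far have the two bonds come? By bond order is meant the Wiberg bond order in the IAO basis, by charge the IAO charge, at B3LYP-D3(BJ)/def2-SVP. In those terms the transition state shows a C5-C6 bond order of 0.64 at the transition state and a C7-C9 bond order of 0.18. The bonds that the partners bring with them stand at a C7-C5 bond order of 1.43 and a C6-C9 bond order of 2.13. C5-C6 has made 63% of its change in bond order, and C7-C9 has made 19% of its change in bond order. The two forming bonds have made 41% of their change in bond order on average, alongside a synchronicity of 0.46 at the transition state. At the transition state, C5-C6 is further along than C7-C9. The motion across the saddle point is shared as well: C5-C6 makes up 54% of the stretching of the two forming bonds in the imaginary mode, and C7-C9 makes up 46% of the stretching of the two forming bonds in the imaginary mode.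

The blind forecast that the transition state would be central holds: the saddle point is central.

What about the electrons? On the frontier orbitals, the gap from the HOMO of partner B to the LUMO of partner A at B3LYP-D3(BJ)/def2-SVP, 6.1 eV, is smaller than the gap from the HOMO of partner A to the LUMO of partner B at B3LYP-D3(BJ)/def2-SVP, 6.7 eV. Charge moves between the molecules at the saddle point: partner B has given up 0.27 e of charge at the transition state, and partner A has taken up 0.27 e of charge at the transition state.

That leaves your question about the height. For the energies, the level is ωB97M-V/def2-TZVP//B3LYP-D3(BJ)/def2-SVP in the gas phase and the energies are given in electronic energy, unless something else is named; a barrier is counted from the complex of the two partners. Reaching the saddle-point shapes has its price: the electronic distortion energy of partner A at B3LYP-D3(BJ)/def2-SVP in the gas phase, 33.4 kcal/mol, is larger than that of partner B, 10.4 kcal/mol. Against that price stands an electronic interaction energy of -27.4 kcal/mol between the two distorted partners at the transition state at B3LYP-D3(BJ)/def2-SVP in the gas phase. The step as a whole comes with a reaction energy of -41.3 kcal/mol in electronic energy between the minima at the two ends of the path at ωB97M-V/def2-TZVP//B3LYP-D3(BJ)/def2-SVP in the gas phase.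

One figure for the climb is a 16.5 kcal/mol barrier in electronic energy above the separated molecules at B3LYP-D3(BJ)/def2-SVP in the gas phase. The figure that answers you is a 28.1 kcal/mol barrier in electronic energy above the complex of the two partners at ωB97M-V/def2-TZVP//B3LYP-D3(BJ)/def2-SVP in the gas phase. The blind forecast of 30.0 kcal/mol for the barrier in electronic energy above the complex of the two partners at ωB97M-V/def2-TZVP//B3LYP-D3(BJ)/def2-SVP in the gas phase came out 1.9 kcal/mol too high, which counts as a hit.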